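What sits on the reacting atoms, and what sits next to them? You can read it off the structures as drawn: `COC(=O)[C@@:8]12[C@H](C(=O)C(F)(F)F)C[C@@H:9]([CH:2]=[CH:4]1)[O:7][C:1]2=O>>COC(=O)[C:8]1=[CH:4][CH:2]=[CH:9]C[C@H]1C(=O)C(F)(F)F.O=[C:1]=[O:7]`. As drawn, from left to right, this step is a retro-Diels-Alder loss of carbon dioxide from the bicyclic adduct of a 2-pyrone and an alkene.

Start at C8, a quaternary bridgehead. It carries the methyl ester group, and it is bonded to C1, to C4 and to a ring carbon that bears the trifluoroacetyl group. That neighbour also holds one hydrogen, and a methylene links it to the other bridgehead, C9. What does C9 carry? One hydrogen, and its bonds to O7 and C2. Between the two bridgeheads you count three bridges of two atoms each. C4 and C2 form the first, joined by a double bond. C1 and O7 form the second, the lactone bridge, with a carbonyl oxygen on C1. The third is the pair of saturated carbons, one of them bearing the trifluoroacetyl group. So the ester group stands on a reacting atom, and the trifluoroacetyl group stands on a neighbour of one.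

Which bonds change? Two bonds break, C8-C1 and C9-O7, and both belong to the lactone bridge. That bridge leaves as carbon dioxide, where O7-C1 rises to a double bond. In the ring that remains, C8-C4 rises to a double bond, C2-C9 rises to a double bond, and C4-C2 drops to a single bond. No bond forms between atoms that were apart in the reactant.

What is new in the product? A six-membered carbon ring with two double bonds linked by a single bond. C8 now bears the ester group on a doubly bonded ring carbon, and C4, C2 and C9 each bear one hydrogen.

B3LYP-D3(BJ)/def2-SVP for energies, geometries and harmonic frequencies alike, an ideal gas at 298.15 K and 1 atm; in this class one molecule passes through the saddle point, and barriers count from the reactant at its lowest located minimum. A Gibbs free energy of activation adds to the electronic barrier the changes in zero-point energy, thermal enthalpy and, times minus the temperature, entropy. 28.8 kcal/mol in electronic energy, 26.2 kcal/mol in free energy: a correction of -2.6 kcal/mol. The entropy term alone comes to -0.5 kcal/mol: a single molecule keeps its translation and nearly all its rotation on the way to the saddle point. Four in five of 59 counted reactions of the class show a correction from -3.6 kcal/mol to -2.7 kcal/mol, median -3.1 kcal/mol; here it lies over that range. A margin of 0.5 kcal/mol around the electronic barrier less 3.1 kcal/mol took in at least four in five of these reactions: keep it for a further reaction. Here: 28.8 kcal/mol less 3.1 kcal/mol leaves 25.7 kcal/mol, against 26.2 kcal/mol computed: 0.5 kcal/mol apart, inside the margin; the margin is the longer of that range's two sides from the median, so a reaction beyond the end nearer the median can still lie inside it. This step's electronic barrier is better taken from ωB97M-V/def2-TZVP, which on the same geometries gives 35.8 kcal/mol.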